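Which bonds change when the substrate reacts with the methylpyrrole beside the diphenyl phosphate, and how high is the barrier?

The step as drawn is `O=C1C[C@H](c2ccccc2)c2c(nn(c2/[NH+:7]=[C:9](/C)c2ccc(F)cc2)C)N1.c1c[nH:6][c:2]([cH:5]1)C.c1ccccc1OP([O-])(Oc1ccccc1)=O>>c1cc(ccc1)[C@@H]1c2c(nn(C)c2[NH:7][C@@:9](c2ccc(F)cc2)([C@H:5]2[C:2](=[NH+:6]C=C2)C)C)NC(C1)=O.c1ccccc1OP(=O)(Oc1ccccc1)[O-]`. What happens here is an addition of an indole or pyrrole to an iminium ion, with a phosphate beside both.

One bond forms: C9-C5. In the reactants, C9 is double-bonded to N7 and also carries a methyl group and a fluorophenyl ring. N7 bears one hydrogen and the positive charge, and it is attached to a carbon of the fused ring system. On the other partner, C5 is a ring carbon with one hydrogen. It is bonded to C2, which carries the methyl group and is bonded to N6.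

In the product, C9 has four single bonds, to N7, the methyl group, the fluorophenyl ring and C5. C5 keeps its hydrogen. C9-N7 drops to a single bond, C5-C2 becomes single, and C2-N6 becomes double. The positive charge now stands on N6. The diphenyl phosphate is drawn unchanged on both sides.

Two questions follow for the transition state. How long is the new bond there, and how far have the bonds around it changed?

The computation shows C9-C5 measuring 1.98 Å in the transition structure, and beside it stands C9-C5 measuring 1.63 Å at the end of the path. On the second question, bond orders are Wiberg's, taken from GFN2-xTB. The new bond has a bond order of 0.49 for C9-C5 at the transition state. The three neighbouring bonds show a bond order of 1.24 for C9-N7, a bond order of 1.19 for C5-C2 and a bond order of 1.46 for C2-N6.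

What remains is the energy. The neural network potential OrbMol v2 produced both geometries and energies. For the energies, numbers mean gas-phase electronic energy, counted from the path's first minimum, save where noted; at the reactant end the molecules form a single complex.

What is the barrier? The calculation gives the step a 24.6 kcal/mol barrier. The path was traced from a single initial conformer.

And what is the energy of the whole step? The computed answer is a 20.2 kcal/mol reaction energy from one end of the path to the other, where the products remain together as an ion pair. The potential imitates ωB97M-V/def2-TZVPD. A shift fitted to DFT on like steps raised the energy of the saddle point by four tenths of a kcal/mol.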